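Student: In `C=C(C(C)=O)/C(C)=C\N`, how does the acetyl group get from one carbon to the other, and how high is the climb?

Let us begin with what the drawing shows. With labels the step is `C=[C:1]([C:4](C)=O)/[C:5](C)=[CH:8]\N>>C=[C:1]=[C:5](C)[C@@H:8](N)[C:4](C)=O`. C1 is an alkene carbon that carries a terminal methylene group and the acetyl carbon C4. C4 has its own methyl group and the carbonyl oxygen. Next to C1 stands C5, which bears a methyl group and is drawn with a double bond to C8. C8 carries one hydrogen and the amino group. In the product `C=[C:1]=[C:5](C)[C@@H:8](N)[C:4](C)=O` the acetyl carbon sits on C8, and the methylene carbon, C1 and C5 make up an allene. Reading the two drawings against each other, C4-C8 forms and C4-C1 breaks. C1-C5 rises to a double bond, and C5-C8 drops to a single bond. At the transition state the reacting atoms C1, C5, C8 and C4 make a ring of four atoms.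

What would somebody say who had only these drawings? The forecaster reasoned that the carbonyl oxygen makes C4 an acceptor and, mistakenly, that the amino group makes C8 nucleophilic; in this enamine the nucleophilic carbon is C5. From that mistaken premise it reasoned that nitrogen would push through C8 into C4, so the new bond was expected to be made before the old one lets go. The forecaster pictured a bridged species with separated charges that would come close to an intermediate, and it expected two phases along the path with a single saddle point. The forecaster thought that the product gives up the conjugation of the reactant and should lie above it, so the saddle point was expected to come late. The forecaster argued that the supposed push from nitrogen into the carbonyl should ease the climb compared with a shift in a plain hydrocarbon.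

Now we walk along the computed path. Two conventions come with it: the level is B3LYP-D3(BJ)/def2-SVP in the gas phase and the energies are given in electronic energy, unless something else is named; a barrier is counted from the minimum at the reactant end of the path. Also, the bond orders are of Wiberg's kind, in the IAO basis.

Look at the acetyl carbon and its two partners, C1 and C8, near the start of the stretch: at 24% of the stretch of the path in which the bonds change the electronic energy at B3LYP-D3(BJ)/def2-SVP in the gas phase is 47.0 kcal/mol above the minimum at the reactant end of the path, with C4-C8 at 2.53 Å (bond order 0.08), C4-C1 at 1.74 Å (0.79).

Where is the top? The transition state lies at 56% of the stretch of the path in which the bonds change. The climb to it comes out as a 74.4 kcal/mol barrier in electronic energy above the minimum at the reactant end of the path at B3LYP-D3(BJ)/def2-SVP in the gas phase. A single-point energy on the same geometry yields a 78.3 kcal/mol barrier in electronic energy above the minimum at the reactant end of the path at ωB97M-V/def2-TZVP//B3LYP-D3(BJ)/def2-SVP in the gas phase. On the height, the blind forecast of 26.0 kcal/mol for the barrier in electronic energy above the minimum at the reactant end of the path at B3LYP-D3(BJ)/def2-SVP in the gas phase came out 48.4 kcal/mol too low.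

Which of the two bonds of C4 moves when? C4-C1 reaches half of its change at 45% of the stretch of the path in which the bonds change, and C4-C8 reaches half of its change at 66% of that stretch. Turning to the sequence: the blind forecast that C4-C8 would change before C4-C1 along the path does not hold: along the path C4-C1 changes before C4-C8. The forecast that the transition state would be late does not hold: judged by how far the bond changes have come, the transition state is central. As to the form of the path, the forecast that the path would run in two stages does not hold: the path runs in one stage.

What remains is the product end, where the same two distances from C4 are worth reading once again: at 99% of the stretch of the path in which the bonds change the electronic energy at B3LYP-D3(BJ)/def2-SVP in the gas phase is 37.5 kcal/mol above the minimum at the reactant end of the path, with C4-C8 at 1.64 Å (bond order 0.84), C4-C1 at 2.66 Å (0.05).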